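Let me read the structures as drawn. I start from `N#CC[C:7](CC#N)=[S+:8][O-:6]` and `CO[C:2]#[C:1]C`. In the sulfur-bearing molecule, C7 carries two cyanomethyl groups and is double-bonded to S8. S8 carries O6. Sulfur has a positive formal charge and oxygen a negative one. In the molecule with the triple bond, C2 carries the methoxy group and C1 carries a methyl group.

C7 and O6 are the two outer atoms of the sulfur unit. C1 and C2 are the two ends of the triple bond. Each outer atom needs one partner from the triple bond. I count two pairings, and I write both down.

One pairing is `N#CC[C:7](CC#N)=[S+:8][O-:6].CO[C:2]#[C:1]C>>CO[C:2]1=[C:1](C)[C:7](CC#N)(CC#N)[S:8][O:6]1`. C7-C1 forms and O6-C2 forms, giving `CO[C:2]1=[C:1](C)[C:7](CC#N)(CC#N)[S:8][O:6]1`. Going round this ring, the methoxy-bearing C2 is bonded to O6, and the methyl-bearing C1 is bonded to C7. I call this the methoxy-bearing carbon at oxygen path.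

The other pairing is `N#CC[C:7](CC#N)=[S+:8][O-:6].CO[C:2]#[C:1]C>>CO[C:2]1=[C:1](C)[O:6][S:8][C:7]1(CC#N)CC#N`. C7-C2 forms and O6-C1 forms, giving `CO[C:2]1=[C:1](C)[O:6][S:8][C:7]1(CC#N)CC#N`. Now the methoxy-bearing C2 is bonded to C7, and the methyl-bearing C1 is bonded to O6. I call this the methoxy-bearing carbon at carbon path.

Each product holds a five-membered ring of C7, S8, O6, C1 and C2. In both, C7-S8 drops to a single bond. C1 and C2 are drawn with a double bond in both rings.

Three questions are open. How far has each new bond come at each transition state? How high is each barrier? Which pairing comes out favoured?

I take the methoxy-bearing carbon at oxygen path now. Its reacting atoms form a ring of five atoms at the transition state. For the progress of each bond, bond orders are Wiberg bond orders in the IAO basis, at B3LYP-D3(BJ)/def2-SVP. I look at the new carbon-carbon bond here, and C7-C1 has covered 41% of the way to its product bond order at the transition state of the methoxy-bearing carbon at oxygen path. Then I turn to the new bond at oxygen: O6-C2 has covered 14% of the way to its product bond order. For the pair, on average the two forming bonds stand at 28% of their change in bond order.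

I move to the methoxy-bearing carbon at carbon path. Its reacting atoms also form a ring of five atoms. The new carbon-carbon bond is C7-C2, and C7-C2 has covered 35% of the way to its product bond order at the transition state of the methoxy-bearing carbon at carbon path. The other new bond is O6-C1, and O6-C1 has covered 23% of the way to its product bond order. For this pair, on average the two forming bonds stand at 29% of their change in bond order.

Now I need energies. Unless the sentence names something else, read every energy as electronic energy at ωB97M-V/def2-TZVP on geometries from B3LYP-D3(BJ)/def2-SVP in the gas phase and every barrier as measured from the separated molecules. I set the two paths side by side: from the methoxy-bearing carbon at carbon path to the methoxy-bearing carbon at oxygen path the barrier in electronic energy above the separated molecules at ωB97M-V/def2-TZVP//B3LYP-D3(BJ)/def2-SVP in the gas phase goes down by 2.0 kcal/mol, from 18.2 kcal/mol to 16.2 kcal/mol. For the verdict, the methoxy-bearing carbon at oxygen path is favoured over the methoxy-bearing carbon at carbon path, of the paths computed.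

What sets the two transition states apart? I begin with overall progress: the mean share of their change in bond order that the two forming bonds have made at the transition state of the methoxy-bearing carbon at carbon path, 29%, and that at the transition state of the methoxy-bearing carbon at oxygen path, 28%, are about the same. Next I ask how evenly the two new bonds share that progress. Here the synchronicity at the transition state of the methoxy-bearing carbon at carbon path, 0.79, is larger than that at the transition state of the methoxy-bearing carbon at oxygen path, 0.51. Which bond has come further on the methoxy-bearing carbon at oxygen path? I read that at the transition state of the methoxy-bearing carbon at oxygen path, C7-C1 is further along than O6-C2. Where do the saddle points stand along their paths? The calculation places them plainly: the transition state is early in both paths.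

I still owe the products a look. Comparing the two rings, the reaction energy in electronic energy between the separate, relaxed molecules of the two sides at ωB97M-V/def2-TZVP//B3LYP-D3(BJ)/def2-SVP in the gas phase on the methoxy-bearing carbon at carbon path, -59.7 kcal/mol, is higher than that on the methoxy-bearing carbon at oxygen path, -64.7 kcal/mol. One check remains, at the level of the geometries. There, the barrier in electronic energy above the separated molecules at B3LYP-D3(BJ)/def2-SVP in the gas phase on the methoxy-bearing carbon at oxygen path, 4.8 kcal/mol, is lower than that on the methoxy-bearing carbon at carbon path, 7.3 kcal/mol.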